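B: At the transition state of this step, which heavy atom holds each of the two hydrogens that change partners?

A: Look at the drawing: `C1CC[NH+:10](C1)[C@](C1N2C([C@H]([C@H]2SCC=1Cc1ccccc1)NC(C(F)(F)F)=O)=O)(OC)[O-:8].[O:6]=[c:4]1[nH:2]cccc1>>O=C1N2C(=C(Cc3ccccc3)CS[C@@H]2[C@@H]1NC(C(F)(F)F)=O)[C@]([N:10]1CCCC1)([OH:8])OC.c1cc[c:4]([n:2]c1)[OH:6]`. What happens here is a proton relay through 2-pyridone that turns a zwitterionic tetrahedral adduct into the neutral one.

B: Which bonds have to change?

A: Two bonds form, O8-H2 and H10-O6, and two break, N10-H10 and N2-H2. O6-C4 becomes a single bond in the product.

B: What sits on those atoms?

A: In the substrate O8 carries the negative charge and N10 the positive one. Both are bonded to one carbon, which also bears a methoxy group and a carbon of the double bond in the sulfur-bearing ring. N10 belongs to a saturated ring and carries H10. In the pyridone, H2 sits on N2, and C4 is bonded to both N2 and O6.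

B: So H2 changes from N2 to O8, and H10 from N10 to O6. Where does each stand at the transition state?

A: The calculation finds lengths of 1.16 Å for O8-H2 and 1.52 Å for H10-O6 and 1.09 Å for N10-H10 and 1.34 Å for N2-H2 at the transition state.

B: What are the two breaking bonds like in the reactant?

A: Computed, they stand as N10-H10 at 1.04 Å at the path's start and N2-H2 at 1.05 Å at the path's start.

B: And the two new bonds in the product?

A: They come out as O8-H2 at 0.99 Å at the product end and H10-O6 at 1.00 Å at the path's product end.

B: Can we put numbers on the bonding as well?

A: Yes: bond orders are Wiberg's, from GFN2-xTB. The two new bonds show a bond order of 0.50 for O8-H2 in the transition state and a bond order of 0.18 for H10-O6. The two breaking bonds show a bond order of 0.71 for N10-H10 and a bond order of 0.37 for N2-H2. On the ring of the pyridone, C4 and O6 carry a bond order of 1.39 for O6-C4.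

B: What does all this cost?

A: For the energies, gas-phase free energy (low modes after Grimme, 1 atm and 298 K) is meant, measured from the minimum at the start of the path, unless noted; at the reactant end the molecules lie together as one complex. Behind the structures and energies stands the neural network potential OrbMol v2.

B: How high does the barrier lie, then?

A: The computation shows a 1.2 kcal/mol barrier. The path was traced from a single initial conformer.

B: And where does the step come out?

A: The step comes with a -2.0 kcal/mol reaction energy between the two end minima, where the products lie together as one complex. The potential imitates ωB97M-V with def2-TZVPD. A correction fitted to DFT on steps of this kind lowered the energy of the saddle point by three tenths of a kcal/mol.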